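Start with the groups that sit on and next to the reacting atoms in the drawing: `O=c1o[cH:6][cH:9][cH:7][cH:3]1.O=C/[CH:2]=[CH:5]/c1ccco1>>O=C[C@H:2]1[C@H:6]2OC(=O)[C@H:3]([CH:7]=[CH:9]2)[C@@H:5]1c1ccco1`. The step drawn here, read from left to right, is a Diels-Alder reaction of a 2-pyrone with an alkene. The pyrone `O=c1[cH:3][cH:7][cH:9][cH:6]o1` is a six-membered ring lactone. Its ring oxygen is bonded to C6 and its carbonyl carbon to C3, and the carbons C6, C9, C7 and C3 form an unbroken run between those two positions, each with one hydrogen. The alkene `O=C/[CH:2]=[CH:5]/c1ccco1` has C2 and C5 as its double-bond carbons. C2 carries an aldehyde group, and C5 carries a furan ring, attached through the ring carbon next to the furan oxygen. Each of these two alkene carbons also has one hydrogen, and the drawing places the aldehyde group and the furan ring trans across C5-C2. The product side is a single molecule, `O=C[C@@H:2]1[C@@H:5](c2ccco2)[C@H:3]2[CH:7]=[CH:9][C@@H:6]1OC2=O`, a bridged bicyclic lactone that holds every atom of both partners. Two new bonds join the partners. C3-C5 forms between the carbon next to the lactone carbonyl and the carbon bearing the furan ring. C6-C2 forms between the carbon next to the ring oxygen and the carbon bearing the aldehyde group. C5-C2 drops to a single bond. Within the former pyrone ring, C3-C7 and C9-C6 each drop to a single bond, and C7-C9 rises to a double bond. C6 and C3 are now the bridgeheads, linked by three two-atom bridges: the ring oxygen with the carbonyl carbon, C9 with C7, and C2 with C5. The product drawing gives C2, C3, C5 and C6 each a set configuration. The comparison is of electronic energies in the gas phase; by reaction energy is meant the difference between the separate, relaxed molecules of the two sides; one set of geometries, optimised at B3LYP-D3(BJ)/def2-SVP, serves both levels. The reaction energy of this step is -17.3 kcal/mol at M06-2X/def2-TZVP, -22.7 kcal/mol at ωB97M-V/def2-TZVP, a shift of -5.4 kcal/mol. Among the 317 steps counted for this class, shifts run from -4.7 kcal/mol to -3.5 kcal/mol in eight cases of ten, with a median of -4.1 kcal/mol; this step, one of those counted, lies under that span. On a further step of the class, the estimate of the reaction energy at ωB97M-V/def2-TZVP is the value at M06-2X/def2-TZVP less 4.1 kcal/mol, usually to within 0.6 kcal/mol, that span's farthest reach from its median; the margin is on the shift between the two levels alone, not on how accurate either level is. Worked on this step, -17.3 kcal/mol less 4.1 kcal/mol makes -21.4 kcal/mol; the value computed at ωB97M-V/def2-TZVP is -22.7 kcal/mol, a gap of 1.3 kcal/mol, outside the margin.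

How often such an estimate holds was counted on some computed cases of the class; for further cases it may hold less often.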